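My first thought on these structures is the forecaster's own. The forecaster pictured a four-centre fragmentation in which the hydroxyl hydrogen would land on the departing carbon. I want to check that against what is drawn, so I read the reactant `C[C@:2](N)([OH:9])[C:7](O)(O)O` myself.

C2 carries a methyl group, an amino group and the hydroxyl group made of O9 and H9. C7 carries three hydroxyl groups and is bonded to C2. On the product side I see `O[CH:7](O)O` and `C[C:2](N)=[O:9]`. Two molecules from one. C7-C2 breaks. O9-H9 breaks. C7-H9 forms. C2-O9 rises to a double bond. The reacting atoms are C2, O9, H9 and C7, so the ring at the saddle point has four atoms. That much I commit to.

Now the forecaster's reasoning, step by step. The forecaster thought the amino group would feed its lone pair into the growing carbon-oxygen double bond, and it reasoned that this should make the fragmentation cheaper. The forecaster argued that three hydroxyl groups would make the departing carbon a poor taker of the hydrogen. The forecaster judged four-centre hydrogen transfers to be costly by nature, since the hydrogen would have to bridge two centres at a sharp angle. It concluded that the cost would outweigh the help from the amide.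

On geometry, the forecaster expected the carbon-carbon bond to be stretched but not gone, since that bond should loosen before the carbon could take the hydrogen. The forecaster pictured the oxygen-hydrogen bond as clearly lengthened. The forecaster reasoned that bond breaking and bond making would both be advanced with the carbonyl only partly made, so it expected a central transition state.

Now the calculation. Geometry comes before energy. The saddle point shows C7-H9 at 1.75 Å and O9-H9 at 1.07 Å and C7-C2 at 2.49 Å at the transition state.

I need a common measure for the bonds. A note on terms: bond orders are Wiberg bond orders in the IAO basis and charges are IAO charges, at B3LYP-D3(BJ)/def2-SVP on the data set's geometries. The calculation gives a bond order of 0.15 for C7-C2 at the transition state and a bond order of 0.56 for O9-H9. The new bond to hydrogen gets a bond order of 0.22 for C7-H9, and the carbonyl bond gets a bond order of 1.12 for C2-O9.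

How far has each bond come? In shares of change: C7-C2 has made 84% of its change in bond order, and O9-H9 has made 35% of its change in bond order. For the forming bond, C7-H9 has made 24% of its change in bond order. Set side by side: at the transition state, C7-H9 is less advanced than C7-C2, and at the transition state, O9-H9 is less advanced than C7-C2. As an overall figure, on average the three forming and breaking bonds stand at 47% of their change in bond order at the transition state. The calculation also gives a synchronicity of 0.62 at the transition state.

Charges next. The calculation puts C2 with a charge of 0.50 e at the transition state and C7 with a charge of 0.18 e.

Now I need energies, and a convention for them: barriers are counted from the reactant as the data set optimised it on its own; unless something else is named they are given in electronic energy, in the gas phase, at B3LYP-D3/TZVP. The RGD1 data set gives the energies, at B3LYP-D3/TZVP; ours, on the set's geometries, are the bond orders and charges, at B3LYP-D3(BJ)/def2-SVP; the set assigned the saddle point to this reaction with a trained classifier, and it reports no path followed from it at a DFT level.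

How high is the climb? The calculation gives a barrier of 71.2 kcal/mol in electronic energy at B3LYP-D3/TZVP in the gas phase (above the reactant as the data set optimised it on its own). For the balance of the two sides it gives a reaction energy in electronic energy at B3LYP-D3/TZVP in the gas phase (between the molecules of the two sides, each as the data set optimised it on its own) that comes to -1.2 kcal/mol. For the way back it gives a reverse barrier of 72.3 kcal/mol in electronic energy at B3LYP-D3/TZVP in the gas phase (above the separate products, each as the data set optimised it on its own).

Now item by item. On the carbon-carbon distance: the blind forecast of 2.05 Å for C7-C2 at the transition state is 0.44 Å shorter than the calculated value. On the oxygen-hydrogen distance: the forecast of 1.25 Å for O9-H9 is 0.18 Å longer than the calculated value. On the position of the saddle point: the blind forecast that the transition state would be central holds: the transition state is central. On the barrier: the blind forecast of 48.0 kcal/mol for the barrier in electronic energy at B3LYP-D3/TZVP in the gas phase (above the reactant as the data set optimised it on its own) lies 23.2 kcal/mol under the calculated value.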